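`[Cl:4][C:3][Cl:2].COC(OC)[C:1]#[C:6]c1ccccc1`

C3-C1 and C3-C6 are the two bonds to be made in `[Cl:4][C:3][Cl:2].COC(OC)[C:1]#[C:6]c1ccccc1>>COC(OC)[C:1]1=[C:6](c2ccccc2)[C@:3]1([Cl:4])[Cl:2]`. No bond is drawn as broken: C1-C6 is a triple bond on the left and a double bond on the right.

As drawn, from left to right, this step is an addition of a singlet carbene to an alkyne (a cyclopropene forms).

What are the two molecules on the left? One is dichlorocarbene, `[Cl:4][C:3][Cl:2]`, in which C3 has Cl2 and Cl4 as its two neighbours. The other is `COC([C:1]#[C:6]c1ccccc1)OC`, with C1 and C6 as its two alkyne carbons.

What sits at those alkyne carbons? C1 carries a dimethoxymethyl group, a carbon that bears one hydrogen and two methoxy groups. C6 carries a phenyl ring. Each of the two carbons has two neighbours on this side of the arrow: the other alkyne carbon and its own substituent. The two ends of the alkyne differ in their substituents.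

What stands on the right? There is one molecule, `COC(OC)C1=C(c2ccccc2)C1(Cl)Cl`, and every atom of the two molecules on the left is found in it. Its ring has three carbons, all of them without hydrogen.

How does each reacting carbon look in that ring? C3 has four neighbours: Cl2, Cl4, C1 and C6. It is the saturated corner of the ring, and it carries both chlorines. C1 has three neighbours: C6, C3 and the dimethoxymethyl carbon. C6 also has three: C1, C3 and the phenyl ring.

Both levels are run on one set of geometries, from B3LYP-D3(BJ)/def2-SVP; the energies are electronic, in the gas phase; each reaction energy is taken between the separate, relaxed molecules of the two sides.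

This step's reaction energy is -73.7 kcal/mol at M06-2X/def2-TZVP and -72.0 kcal/mol at ωB97M-V/def2-TZVP; that is a shift of +1.7 kcal/mol.

Over 239 counted steps of this class, the median shift is +2.7 kcal/mol, with eight of ten between +1.9 kcal/mol and +3.4 kcal/mol; this step, one of those counted, lies under that span.

Given a further step of the class, add 2.7 kcal/mol to the value at M06-2X/def2-TZVP, and the result estimates that step's reaction energy at ωB97M-V/def2-TZVP, give or take 0.8 kcal/mol, that span's farthest reach from its median; the margin tells how well the one level can stand in for the other in this class, not how accurate either is.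

For this step the rule yields -73.7 kcal/mol plus 2.7 kcal/mol, that is -71.0 kcal/mol, against -72.0 kcal/mol at ωB97M-V/def2-TZVP; the difference, 1.0 kcal/mol, is outside the margin.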